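`Fc1ccc([C:3]#[N+:5][O-:1])cc1.FC(F)(F)[C:6]#[CH:8]>>Fc1ccc(-[c:3]2[n:5][o:1][cH:8][c:6]2C(F)(F)F)cc1`

`Fc1ccc([C:3]#[N+:5][O-:1])cc1.OC[C:6]#[CH:8]>>OC[c:6]1[c:3](-c2ccc(F)cc2)[n:5][o:1][cH:8]1`

The two reactions shown share their class: either one, taken from left to right as drawn, is a 1,3-dipolar cycloaddition of a nitrile oxide to an alkyne.

Same in both reactions: the left-hand side is two molecules, the nitrile oxide and a terminal alkyne, and the right-hand side is one molecule with a new five-membered ring. On the left, C3 carries the fluorophenyl ring, with the fluorine para to C3, and starts the chain C3, N5, O1. C3-N5 is a triple bond there, N5 has a formal positive charge and O1 a formal negative one. The alkyne is the triple bond C6-C8, with a hydrogen on C8. On the right, the new ring runs O1, N5, C3, C6, C8 and back to O1. Two bonds are new: C3-C6 and O1-C8. No bond breaks as drawn: C3-N5 and C6-C8 are triple bonds on the left and ring bonds on the right, and the formal charges on N5 and O1 are gone.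

The one group that differs stands on C6. In the trifluoromethyl member, the top reaction, C6 carries a carbon with three fluorines. In the hydroxymethyl member, the bottom reaction, C6 carries a methylene carbon with a hydroxyl on it. On both sides of each reaction the group sits directly on C6, an atom whose bonds change: on the left at the substituted end of the alkyne, on the right on the ring carbon bonded to C3 and C8.

The same structures, those optimised at B3LYP-D3(BJ)/def2-SVP, are used at both levels; either member's reaction energy is a difference between the separate, relaxed molecules of the two sides: right-hand side less left-hand side; only the level changes; the reaction energies stay electronic and in the gas phase; two reaction energies within 1.0 kcal/mol of each other are too close to call; otherwise the more negative one is named as the lower.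

At B3LYP/def2-SVP the trifluoromethyl member shows a reaction energy of -79.2 kcal/mol, the hydroxymethyl member one of -76.4 kcal/mol, so that the trifluoromethyl member lies 2.8 kcal/mol lower.

At B3LYP-D3(BJ)/def2-SVP the reaction energy of the trifluoromethyl member is -86.0 kcal/mol and that of the hydroxymethyl member -83.4 kcal/mol; the difference comes to 2.6 kcal/mol, and the lower value belongs to the trifluoromethyl member.

The hydroxymethyl member's reaction energy less the trifluoromethyl member's equals the energy of an exchange on paper, in which the hydroxymethyl member's reaction runs forwards and the trifluoromethyl member's backwards.

Putting B3LYP-D3(BJ)/def2-SVP in place of B3LYP/def2-SVP shifts the trifluoromethyl member's reaction energy by -6.8 kcal/mol and the hydroxymethyl member's by -7.0 kcal/mol; the difference was +2.8 kcal/mol and becomes +2.6 kcal/mol: a change of 0.2 kcal/mol.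

The count for this class covers 245 pairs built from 172 reactions: one reaction energy shifts by 6.4 kcal/mol and a pair's difference by 0.4 kcal/mol (median sizes); in eight pairs out of ten the difference changes by 0.9 kcal/mol at most; a lower member is named at B3LYP/def2-SVP in 162 pairs; at B3LYP-D3(BJ)/def2-SVP that member stays lower in 144, gives way in none, and the call is too close in 18; this pair is one of the pairs counted for the class.

If a pair is a new one of this class, take the difference as it stands at B3LYP/def2-SVP and use that value at B3LYP-D3(BJ)/def2-SVP: eight pairs out of ten stay within 0.9 kcal/mol; the lower member stays the lower in 144 of 162 pairs that can be ranked; one reaction energy alone shifts by 6.4 kcal/mol in the median, at least double the 0.4 kcal/mol of a difference; agreement between the two settings is counted; the accuracy of either level is a separate matter.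

Carried over unchanged, this pair's difference would be off by 0.2 kcal/mol, within the 0.9 kcal/mol allowed; the ranking is the same both times: the trifluoromethyl member lies lower at B3LYP/def2-SVP and at B3LYP-D3(BJ)/def2-SVP.

How often such an estimate holds was counted on some computed cases of the class; for further cases it may hold less often.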